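`CC[C@]1(C(=O)OC)C[C@@H:4]2[N:8]=[N:1][C@@:7]1(C)[N:6]=[N:2]2`

Take two bonds, C7-N6 and N2-C4, and find them in this reaction: `CC[C@]1(C(=O)OC)C[C@@H:4]2[N:8]=[N:1][C@@:7]1(C)[N:6]=[N:2]2>>CC[C@]1(C(=O)OC)C[CH:4]=[N:8][N:1]=[C:7]1C.[N:2]#[N:6]`. As drawn, from left to right, this step is a retro-Diels-Alder loss of dinitrogen from the bicyclic adduct of an azine and an alkene. What do you have on the left? You have a cage of eight ring atoms. Its two bridgehead carbons, C4 and C7, are joined by three bridges of two atoms each. One bridge runs through N8 and N1, with a double bond between those nitrogens. A second runs through N2 and N6, again with a double bond between them. The third holds a methylene group and a ring carbon that carries an ethyl group and a methyl ester group. Any two of these bridges, with the bridgeheads, make a six-membered ring.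

What stands at the reacting atoms? C4 bears one hydrogen and is bonded to the methylene group. C7 bears a methyl group and is bonded to the ring carbon with the ethyl and ester groups.

And on the right? You now have two molecules. One is dinitrogen, built from N2 and N6. The other is a single six-membered ring of C4, N8, N1, C7, the ester-bearing carbon and the methylene carbon.

Which bonds are gone? C7-N6 and N2-C4 both break. Does any new pair of atoms become bonded? No. The changes lie in bonds already drawn: C7-N1 rises to a double bond, C4-N8 rises to a double bond, and N8-N1 drops to a single bond. N6-N2, double on the left, is a triple bond on the right.

A reaction energy is the difference between the separate, relaxed molecules of the two sides; the geometries come from B3LYP-D3(BJ)/def2-SVP and stay the same at both levels; all energies are electronic energies in the gas phase. The reaction energy of this step is -39.0 kcal/mol at B3LYP/def2-SVP, -33.4 kcal/mol at B3LYP-D3(BJ)/def2-SVP: the reaction energy shifts by +5.6 kcal/mol. Among the 538 steps counted for this class, the shift has a median of +5.4 kcal/mol, eight of ten from +4.8 kcal/mol to +5.9 kcal/mol; among those counted, this step lies inside that span. For a further step of this class, the estimate of the reaction energy at B3LYP-D3(BJ)/def2-SVP is the value at B3LYP/def2-SVP plus 5.4 kcal/mol, usually to within 0.6 kcal/mol, as far as that span reaches from the median; the margin tells how well the one level can stand in for the other in this class, not how accurate either is. Worked on this step, -39.0 kcal/mol plus 5.4 kcal/mol makes -33.6 kcal/mol; at B3LYP-D3(BJ)/def2-SVP the calculation gives -33.4 kcal/mol; the difference, 0.2 kcal/mol, is inside the margin.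

How often such an estimate holds was counted on some computed cases of the class; for further cases it may hold less often.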